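The groups on and next to the reacting atoms can be read from the drawn reaction, `C[C:4]1=[CH:9][C@H:5]2[C:2](=O)[O:10][C@@H:7]1[CH:11]=[C:3]2c1ccco1>>C[c:4]1[cH:9][cH:5][c:3](-c2ccco2)[cH:11][cH:7]1.O=[C:2]=[O:10]`. The reactant is a bicyclic lactone: C5 and C7 are the two bridgehead carbons, each with one hydrogen, and three two-atom bridges join them. One bridge is the ester group, with C2 as the carbonyl carbon bonded to C5 and O10 as the ring oxygen bonded to C7. A second bridge consists of C9 and C4, joined by a drawn double bond: C9 is bonded to C5 and bears a hydrogen, and C4 is bonded to C7 and bears the methyl group. The third bridge consists of C3 and C11, also joined by a drawn double bond: C3 is bonded to C5 and bears the furan ring, and C11 is bonded to C7 and bears a hydrogen. C5 thus holds the carbonyl carbon and stands next to the furan-bearing C3, while C7 holds the ring oxygen and stands next to the methyl-bearing C4. The furan ring lies outside the reacting atoms and is drawn alike on both sides of the reaction. As drawn, from left to right, this step is a retro-Diels-Alder loss of carbon dioxide from the bicyclic adduct of a 2-pyrone and an alkyne. Two bonds break in this step, C5-C2 and C7-O10. The ester bridge leaves as carbon dioxide, `O=[C:2]=[O:10]`: O10-C2 rises to a double bond, and C2 keeps its carbonyl oxygen. The six carbons C5, C9, C4, C7, C11 and C3 already form a six-membered ring in the reactant, and they remain as the benzene ring of `C[c:4]1[cH:9][cH:5][c:3](-c2ccco2)[cH:11][cH:7]1`. In that ring C5-C9, C5-C3, C4-C7 and C7-C11, drawn single in the reactant, gain double-bond character, while C9-C4 and C3-C11, drawn double in the reactant, become ring bonds of the benzene ring. C5 and C7 each keep their hydrogen, C4 keeps its methyl group and C3 keeps its furan ring, and the methyl group and the furan ring stand para to each other in the product. How far a bond has come means the share that it has made of its change in Wiberg bond order between the path's two ends; energies are electronic, at B3LYP-D3(BJ)/def2-SVP, in the gas phase, counted from the minimum at the reactant end of the path. 14.1 kcal/mol is the barrier, -50.2 kcal/mol the reaction energy. At the saddle point C5-C2 measures 1.72 Å (bond order 0.68) and C7-O10 measures 1.94 Å (bond order 0.44). There the two breaking bonds have come 38% of their way on the mean; in its class, 372 steps computed alike, the median is 39% and eight of ten lie between 36% and 41%: this step lies inside that span. Of these steps the half with a reaction energy of -53.4 kcal/mol or under has its saddle points at a median of 39%, the other half at 39%: within a point of each other: in this class the two halves do not part; this step is of the less downhill half. Three classes computed alike, in the order of their median reaction energies, each with that median and with the median of how far the bonds have come at its saddle points: this step's class, 372 steps: -53.4 kcal/mol, 39%; a haloboration of an alkyne, boron and the halogen adding to one side over four centres, 35 steps: -12.2 kcal/mol, 41%; an uncatalysed transfer of two hydrogens from an alcohol to an imine, 92 steps: +4.0 kcal/mol, 51%. Of every 100 steps of this step's class 0 have the bond in C5-C2's place further along at the saddle point, 83 the one in C7-O10's place, and in 17 the two are level or no call can be made; in this step C7-O10 is the further along. On a next step of this step's class allow for 3 points to either side of the class's median: eight of ten or more of its steps lie within that.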